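`COC(=O)C[N:2]=[N+:1]=[N-:3].C[C:4](C=O)=[CH2:5]`

The ring in which the bonds change holds five atoms, N2, N1 and N3 of the azide and C4 and C5 of the alkene, in the step `COC(=O)C[N:2]=[N+:1]=[N-:3].C[C:4](C=O)=[CH2:5]>>COC(=O)C[N:2]1[N:1]=[N:3][CH2:5][C@:4]1(C)C=O`. The step drawn here, read from left to right, is a 1,3-dipolar cycloaddition of an azide to an alkene. In the drawn structures, N2 bears the methylene group that carries the ester group, C4 bears a methyl group and the aldehyde group, and C5 is a methylene end. Two bonds form, N2-C4 and N3-C5. C4-C5 drops to a single bond, and so does N2-N1.

How high is the barrier of this step? Does one saddle point keep one number when the kind of energy changes, and what becomes of that number when the structures stay and the level of theory changes? In this discussion, energies are given in electronic energy at ωB97M-V/def2-TZVP//B3LYP-D3(BJ)/def2-SVP in the gas phase and a barrier is counted from the separated molecules, unless something else is named. The calculation finds a barrier of 16.0 kcal/mol at ωB97M-V/def2-TZVP//B3LYP-D3(BJ)/def2-SVP in the gas phase, in electronic energy, above the separated molecules.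

The ladder of energies starts from that value and continues with a barrier of 17.2 kcal/mol at ωB97M-V/def2-TZVP//B3LYP-D3(BJ)/def2-SVP in the gas phase, in electronic energy with zero-point energy, above the separated molecules. Its next rung is a barrier of 16.5 kcal/mol at ωB97M-V/def2-TZVP//B3LYP-D3(BJ)/def2-SVP in the gas phase, in enthalpy, above the separated molecules. Then comes a barrier of 30.5 kcal/mol at ωB97M-V/def2-TZVP//B3LYP-D3(BJ)/def2-SVP in the gas phase, in free energy (harmonic, 1 atm), above the separated molecules. The treatment of low modes brings a barrier of 31.0 kcal/mol at ωB97M-V/def2-TZVP//B3LYP-D3(BJ)/def2-SVP in the gas phase, in free energy (low modes after Grimme, 1 atm), above the separated molecules. The standard state of a free energy for dissolved species is the reference concentration at which each species is counted, in place of a reference pressure for a gas. That change of reference gives a barrier of 28.6 kcal/mol at ωB97M-V/def2-TZVP//B3LYP-D3(BJ)/def2-SVP in the gas phase, in free energy (harmonic, 1 M), above the separated molecules. Its companion value is a barrier of 29.1 kcal/mol at ωB97M-V/def2-TZVP//B3LYP-D3(BJ)/def2-SVP in the gas phase, in free energy (low modes after Grimme, 1 M), above the separated molecules.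

The remaining question concerns the level of theory, with the kind of energy back at its starting point. Keeping the structures of the saddle point and of the minima on both sides as B3LYP-D3(BJ)/def2-SVP gave them, the barrier in electronic energy above the separated molecules in the gas phase is 9.3 kcal/mol at B3LYP-D3(BJ)/def2-SVP, 17.1 kcal/mol at B3LYP/6-31G(d), 18.3 kcal/mol at M06-2X/def2-TZVP, 15.5 kcal/mol at ωB97X-D/6-311+G(d,p) and 16.0 kcal/mol at ωB97M-V/def2-TZVP. Each of the other levels can also be set against the one that produced the geometries. In one comparison, with B3LYP-D3(BJ)/def2-SVP as the reference, B3LYP/6-31G(d)//B3LYP-D3(BJ)/def2-SVP gives a barrier, counted from the separated molecules, that is 7.8 kcal/mol higher, in electronic energy in the gas phase. In another, with B3LYP-D3(BJ)/def2-SVP as the reference, M06-2X/def2-TZVP//B3LYP-D3(BJ)/def2-SVP gives a barrier, counted from the separated molecules, that is 9.0 kcal/mol higher, in electronic energy in the gas phase. And in a third, with B3LYP-D3(BJ)/def2-SVP as the reference, ωB97X-D/6-311+G(d,p)//B3LYP-D3(BJ)/def2-SVP gives a barrier, counted from the separated molecules, that is 6.2 kcal/mol higher, in electronic energy in the gas phase.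

Once the ring has closed, the step has reached `COC(=O)CN1N=NC[C@]1(C)C=O`. The path shows a -16.2 kcal/mol reaction energy at B3LYP-D3(BJ)/def2-SVP in the gas phase, in electronic energy, between the minima at the two ends of the path. The step ends with a -22.2 kcal/mol reaction energy at ωB97M-V/def2-TZVP//B3LYP-D3(BJ)/def2-SVP in the gas phase, in electronic energy, between the minima at the two ends of the path.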